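The bonds to be made and broken in this one step can be read off the drawn reaction, `[H]/N=C1\N=[C:7](C)[O:9][CH:8]1[O:2]C>>[H]/N=C(\N=[C:7](\C)[O:2]C)[CH:8]=[O:9]`: C7-O2 has to be made, and C7-O9 and C8-O2 have to be broken. By its class are meant the steps of two public data sets, computed anew, that share its pattern of bonds formed, broken and changed in order between the same elements.

The reactant, `[H]/N=C1\N=[C:7](C)[O:9][CH:8]1[O:2]C`, is a five-membered ring holding C7, O9, C8, a ring nitrogen and one unlabelled ring carbon. C7 carries a methyl group, stands in a double bond to the ring nitrogen, and is joined to the ring oxygen O9. O9 links C7 to C8. C8 is a saturated carbon with four partners: one hydrogen, the ring oxygen O9, the methoxy oxygen O2, and the unlabelled ring carbon. That ring carbon is bonded to the ring nitrogen, which closes the ring, and it has a double bond to a nitrogen outside the ring, and this outer nitrogen bears a hydrogen. O2 carries a methyl group, and no bond to that methyl group changes.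

C7 has no bond to O2 in the reactant. C8-O9 stays in place as a link and rises to a double bond. The methyl group on C7, the hydrogen on C8 and both carbon-nitrogen double bonds stay as drawn. At the saddle point the reacting atoms C7, O2, C8 and O9 form a ring of four atoms.

The product, `[H]/N=C([CH:8]=[O:9])\N=[C:7](\C)[O:2]C`, is an open chain: C8 is now an aldehyde carbon with O9 as its carbonyl oxygen, and C7 bears the methoxy oxygen O2.

Both barriers are electronic energies in the gas phase, counted from the minimum at the reactant end of the path, on geometries from B3LYP-D3(BJ)/def2-SVP. -4.7 kcal/mol: by so much this step's barrier moves from M06-2X/def2-TZVP, 80.4 kcal/mol, to ωB97M-V/def2-TZVP, 75.7 kcal/mol. Over 112 steps of the class, computed alike, that change has a median of -3.6 kcal/mol; its middle eight tenths run from -5.0 kcal/mol to -2.8 kcal/mol: this step lies inside that span. Add the class's median to a barrier at M06-2X/def2-TZVP: in eight of ten or more of these steps the sum lay within 1.4 kcal/mol of the barrier at ωB97M-V/def2-TZVP; on a next step of the class allow for as much. On this step itself 80.4 kcal/mol with the median added gives 76.8 kcal/mol, 1.1 kcal/mol from the 75.7 kcal/mol at ωB97M-V/def2-TZVP: within that allowance; without the median added the miss is 4.7 kcal/mol; this step is itself among the 112 steps counted.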